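Bonds to account for in `C[C:9](=[CH2:6])[CH2:3][O:8][S@:7](=O)c1ccc([N+](=O)[O-])cc1>>C[C:9]([CH2:6][S:7](=O)(c1ccc([N+](=O)[O-])cc1)=[O:8])=[CH2:3]`: C6-S7 forms, C3-O8 breaks. O8 stays on S7, C9 stays in the middle of the three-carbon unit, and that unit ends up attached to sulfur through C6 at its other end. The reacting atoms form a ring of five atoms at the transition state.

The partner reaction makes and breaks the very same bonds: `CC(=O)OC[S@:7](=O)[O:8][CH2:3][C:9](C)=[CH2:6]>>CC(=O)OC[S:7](=O)([CH2:6][C:9](C)=[CH2:3])=[O:8]`. One change separates the two: the group on S7, 4-nitrophenyl in one member and acetoxymethyl in the other. That group sits directly on an atom that takes on a new bond, and S7 also carries O8, one end of the bond that breaks.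

What does swapping it do to the barrier? Which of the two bonds has come further at each transition state, and is it the same one in both? What charge does S7 carry there, and where does each step end?

Barrier first. Here the level is ωB97M-V/def2-TZVP//B3LYP-D3(BJ)/def2-SVP in the gas phase, energies are told in electronic energy and a barrier is measured from the reactant at its lowest located minimum, save where something else is named. In the calculation, from the 4-nitrophenyl member to the acetoxymethyl member the barrier in electronic energy above the reactant at its lowest located minimum at ωB97M-V/def2-TZVP//B3LYP-D3(BJ)/def2-SVP in the gas phase goes down by 3.0 kcal/mol, from 37.5 kcal/mol to 34.5 kcal/mol.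

Now the transition states, one member beside the other. The bond orders are of Wiberg's kind, in the IAO basis and the charges are IAO charges, at B3LYP-D3(BJ)/def2-SVP. The group stands on S7, and S7 is one end of C6-S7. The bond to ask about next is C6-S7, then C3-O8 across the ring. Which of the pair has moved further in each member? C3-O8 is further along than C6-S7 at the transition state of the 4-nitrophenyl member, and C3-O8 is further along than C6-S7 at the transition state of the acetoxymethyl member. As for position on the path, the transition state is central in both members. Setting the two members side by side at the other reacting atoms, the two members are about the same in the share of its change in bond order that C6-S7 has made, the share of its change in bond order that C3-O8 has made, the charge on C6, the charge on C3 and the charge on O8, all at the transition state.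

S7 itself holds the group, and its charge comes next. The charge on S7 at the transition state of the acetoxymethyl member, 1.40 e, is more negative than that at the transition state of the 4-nitrophenyl member, 1.45 e.

Now the end of the step, reactant to product. The reaction energy in electronic energy between the reactant and the product, each at its lowest located minimum at ωB97M-V/def2-TZVP//B3LYP-D3(BJ)/def2-SVP in the gas phase for the 4-nitrophenyl member, -10.2 kcal/mol, is higher than that for the acetoxymethyl member, -13.1 kcal/mol.

Then the pair of barriers once more, with the method used for the geometries. The barrier in electronic energy above the reactant at its lowest located minimum at B3LYP-D3(BJ)/def2-SVP in the gas phase for the acetoxymethyl member, 33.2 kcal/mol, is lower than that for the 4-nitrophenyl member, 36.0 kcal/mol.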